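Look at the left side of `C=[C:3]1[O:9][C:8](=O)[C@@:6]1(C)c1ccncc1>>C=[C:3]=[C:6](C)c1ccncc1.O=[C:8]=[O:9]` and read off the groups: C6 carries a methyl group and a pyridine ring, joined through the ring carbon opposite the nitrogen, and its neighbour C3 carries a methylene end through a double bond. As drawn, from left to right, this step is a loss of carbon dioxide from a 4-alkylidene beta-lactone to an allene.

What does the reactant look like around those atoms? It has a four-membered ring. Walk round it and you meet C3, O9, C8 and C6, in that order. C8 is the carbonyl carbon: it holds a double bond to an oxygen outside the ring and a single bond to O9. O9 is the ring oxygen, bonded to C8 and C3. C6 has four different partners, namely C3, C8, the methyl carbon and the attached carbon of the pyridine ring, and it is a stereocentre. Do any of the four ring atoms bear a hydrogen? None does.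

Which bonds change? Two bonds break, both in the ring: C6-C8 breaks, and O9-C3 breaks. These are opposite edges of the ring, and the molecule comes apart into two fragments. In the fragment holding C3 and C6, C6-C3 rises to a double bond. In the other fragment, C8-O9 rises to a double bond.

What is new in the products? C3 now bears two double bonds, one to the methylene end and one to C6, and C6 keeps its methyl group and pyridine ring. C8 now bears two double bonds to oxygen, and that fragment is carbon dioxide.

Geometries from B3LYP-D3(BJ)/def2-SVP; on them electronic energies in the gas phase, barriers from the reactant at its lowest located minimum. Between B3LYP-D3(BJ)/def2-SVP and B3LYP-D3(BJ)/def2-TZVP this step's barrier moves by -3.1 kcal/mol: from 46.2 kcal/mol to 43.1 kcal/mol. Over 39 steps of the class, computed alike, that change has a median of -3.7 kcal/mol; its middle eight tenths run from -4.1 kcal/mol to -3.1 kcal/mol: this step lies at the upper edge of that span. What to allow for on a next step of this class computed alike: 0.6 kcal/mol around the barrier at B3LYP-D3(BJ)/def2-SVP with the class's median added, as in eight of ten or more of these steps. On this step itself 46.2 kcal/mol with the median added gives 42.5 kcal/mol, 0.6 kcal/mol from the 43.1 kcal/mol at B3LYP-D3(BJ)/def2-TZVP: within that allowance; without the median added the miss is 3.1 kcal/mol; this step is one of the 39 steps counted.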